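Start with the groups on the reacting atoms, straight off the drawing: `CC(=O)[N-:7]/[N+:1](C)=[N:6]/C.CO[CH:8]=[CH2:4]>>CO[C@@H:8]1[N:7](C(C)=O)[N:1](C)[N:6](C)[CH2:4]1`. The nitrogen partner is a chain of three nitrogens. N7, at one end, carries the acetyl group and a formal minus charge, with the carbonyl carbon directly attached to it. N1, in the middle, carries a methyl group and a formal plus charge. N6, at the other end, carries a methyl group and is double-bonded to N1. The two ends of the chain are therefore different: an acetyl group on one, a methyl group on the other.

The alkene partner is different at its two ends too. C8 carries the methoxy group and one hydrogen, whereas C4 is a bare methylene end.

Now pair the ends as the product has them. N7-C8 is a new bond, and N6-C4 is a new bond. The acetyl-bearing nitrogen therefore sits next to the methoxy-bearing carbon in the ring, and the methyl-bearing N6 sits next to the methylene carbon. N6-N1 drops to a single bond, and C4-C8 drops to a single bond. The product is a saturated ring of five atoms, running C8, N7, N1, N6, C4, with three nitrogens in a row, and as drawn it has no formal charges. The acetyl group stays on N7, the methoxy group stays on C8, and both methyl groups stay on their nitrogens. C8 is a stereocentre in the product, drawn as a single configuration.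

In the calculation one saddle point links the complex of the two partners to this ring. At that saddle point the reacting atoms form a ring of five atoms, endo. How high does it lie?

Energies are electronic, at B3LYP-D3(BJ)/def2-SVP; the barrier is counted from the complex of the two partners; each number in a solvent rests on single points at the gas-phase geometries and is set against the gas phase; 0.5 kcal/mol or less counts as about the same. For this ring closure the calculation gives a barrier of 11.1 kcal/mol in the gas phase. For acetonitrile, the conductor-like model raises the barrier by 0.6 kcal/mol; SMD raises it by 0.5 kcal/mol: the second counts as about the same as in the gas phase. For toluene, the conductor-like model raises the barrier by 0.3 kcal/mol; SMD lowers it by 0.3 kcal/mol: both count as about the same as in the gas phase. In the conductor-like model the barrier comes out about the same in acetonitrile and in toluene: 0.3 kcal/mol apart. The charges are IAO charges. The labelled atoms are N7, N1 and N6 of the nitrogen chain and C8 and C4 of the alkene; at them N7-C8 and N6-C4 form, and N6-N1 and C4-C8 drop to single bonds. At the transition state the labelled atoms bear 0.33 e less charge, signs aside, than at the reactant end of the path. Of every 100 steps computed alike whose labelled atoms bear over 0.10 e less charge, signs aside, at the transition state, acetonitrile in the conductor-like model lowers the barrier in 31, leaves it about the same in 38 and raises it in 31: this step is one of the 31 with the higher barrier; in SMD acetonitrile leaves this step's barrier about the same.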